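`CC[C:2]#[N+:7][O-:9].CO[C:5]1=[CH:3]CCC1=O`

An ethyl group sits on C2 and a methoxy group on C5 in the reaction `CC[C:2]#[N+:7][O-:9].CO[C:5]1=[CH:3]CCC1=O>>CC[C:2]1=[N:7][O:9][C@H:3]2CCC(=O)[C@@:5]12OC`. On the left, `CC[C:2]#[N+:7][O-:9]` is a nitrile oxide: the chain of C2, N7 and O9 has a triple bond between C2 and N7, a formal positive charge on N7 and a formal negative charge on O9. The ethyl group is the one substituent on this chain, and C2 bears no hydrogen. The partner `CO[C:5]1=[CH:3]CCC1=O` is a cyclopentenone with a five-membered carbocycle. Its ring double bond joins C5 and C3. C5 carries the methoxy oxygen and is bonded directly to the ketone carbon, whereas C3 carries one hydrogen and is bonded to a ring methylene group. Two methylene groups link C3 to the ketone carbon. The ends of the chain are C2 and O9, and the ends of the ring double bond are C5 and C3. As drawn, the carbon end of the chain meets the methoxy-bearing carbon and the oxygen end meets the hydrogen-bearing carbon. Two bonds form in this step, C2-C5 and O9-C3. Then C2-N7 drops to a double bond and C5-C3 drops to a single bond. N7-O9 is drawn as a single bond on both sides of the arrow, and `CC[C:2]1=[N:7][O:9][C@H:3]2CCC(=O)[C@@:5]12OC` bears no formal charges. In this product, C2, N7, O9, C3 and C5 lie in a new ring, an isoxazoline, which shares the C5-C3 bond with the carbocycle. C5 now carries the methoxy group, the ketone carbon, C2 and C3; C3 carries its hydrogen, O9, C5 and a methylene group. Both are drawn as stereocentres. The ketone and the ethyl group remain as they were. At the saddle point the reacting atoms form a ring of five atoms. How high is this saddle point?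

Energies are electronic, at B3LYP-D3(BJ)/def2-SVP; the barrier is counted from the complex of the two partners; each number in a solvent rests on single points at the gas-phase geometries and is set against the gas phase; 0.5 kcal/mol or less counts as about the same. The calculation gives a barrier of 21.2 kcal/mol in the gas phase for this cycloaddition. For acetonitrile, the conductor-like model lowers the barrier by 0.5 kcal/mol; SMD lowers it by 0.3 kcal/mol: both count as about the same as in the gas phase. For toluene, the conductor-like model lowers the barrier by 0.2 kcal/mol; SMD raises it by 0.5 kcal/mol: both count as about the same as in the gas phase. Between the two solvents in the conductor-like model the barrier differs by 0.3 kcal/mol, which counts as about the same. By charge is meant the IAO charge. The labelled atoms are C2, N7 and O9 of the nitrile oxide and C3 and C5 of the ring double bond, and at them C2-C5 and O9-C3 form, C2-N7 drops to a double bond and C5-C3 drops to a single bond. At the transition state the labelled atoms bear 0.26 e less charge, signs aside, than at the reactant end of the path. In every 100 steps computed alike whose labelled atoms bear over 0.10 e less charge, signs aside, at the transition state, acetonitrile in the conductor-like model lowers the barrier in 31, raises it in 33 and leaves it about the same in 36: this step belongs to the 36 with about the same barrier; in SMD acetonitrile leaves this step's barrier about the same.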